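`C[C:9]1(C)[O:1][CH:5]=[C:6]1C1CC1>>C[C:9](C)=[C:6](C1CC1)[CH:5]=[O:1]`

`CCC(=O)[C:6]1=[CH:5][O:1][C:9]1(C)C>>CCC(=O)[C:6]([CH:5]=[O:1])=[C:9](C)C`

The two reactions shown share their class: either one, taken from left to right as drawn, is a four-electron ring opening of a 2H-oxete.

Same core in the cyclopropyl member and the propanoyl member. Left-hand side: a four-membered ring of O1, C5, C6 and C9, with a double bond between C5 and C6, one hydrogen on C5 and two methyl groups on C9. Right-hand side: that ring is gone, and the molecule is an open chain with an aldehyde group at C5 and a carbon-carbon double bond reaching out to C9.

Bond changes, written once since they are identical in both. O1-C9 breaks, and this is what opens the ring. O1-C5 rises to a double bond. C6-C9 rises to a double bond. C5-C6 drops to a single bond.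

The one changed group sits on C6: a cyclopropyl ring in the cyclopropyl member, bound through one of its ring carbons, and a propanoyl group in the propanoyl member, bound through its carbonyl carbon. So on both sides of each reaction the group stands directly on an atom whose bonds change. On the left-hand side, C6 is a ring atom carrying that group; on the right-hand side, C6 carries it between C5 and the double bond to C9.

A reaction energy is, for both members, the difference between the reactant and the product, each at its lowest located minimum, left-hand side subtracted from right-hand side; what is compared throughout is the electronic reaction energy in the gas phase; the four numbers rest on the structures optimised at B3LYP-D3(BJ)/def2-SVP; which member has the lower, that is the more negative, reaction energy is said only for differences above 1.0 kcal/mol.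

At M06-2X/def2-TZVP, -18.7 kcal/mol is computed as the reaction energy of the cyclopropyl member, -13.4 kcal/mol as that of the propanoyl member; the cyclopropyl member's reaction energy is the lower of the two, by 5.3 kcal/mol.

At ωB97M-V/def2-TZVP the reaction energy of the cyclopropyl member is -18.4 kcal/mol and that of the propanoyl member -12.9 kcal/mol; the two differ by 5.5 kcal/mol, with the cyclopropyl member the lower.

Subtracting the cyclopropyl member's reaction energy from the propanoyl member's gives the energy of a formal exchange: the propanoyl member's reaction forwards, the cyclopropyl member's backwards.

The step from M06-2X/def2-TZVP to ωB97M-V/def2-TZVP changes the reaction energy of the cyclopropyl member by +0.3 kcal/mol and that of the propanoyl member by +0.5 kcal/mol; the difference was +5.3 kcal/mol and becomes +5.5 kcal/mol: a change of 0.2 kcal/mol.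

For this class the count runs over 368 pairs, which draw on 264 reactions: this change of level shifts a reaction energy by 0.3 kcal/mol and the difference within a pair by 0.4 kcal/mol, median sizes; in eight pairs out of ten the difference changes by at most 0.8 kcal/mol; for the 296 pairs that can be ranked at M06-2X/def2-TZVP, the ranking at ωB97M-V/def2-TZVP is the same in 280, reversed in none and too close to call in 16; that count includes this pair.

On a further pair from this class, the difference at ωB97M-V/def2-TZVP can be put equal to the one at M06-2X/def2-TZVP, a rule that is off by 0.8 kcal/mol or less eight times out of ten; the lower member stays the lower in 280 of 296 pairs that can be ranked; single reaction energies are shifted no more than differences in this class: 0.3 kcal/mol against 0.4 kcal/mol in the median; the counts compare one setting with the other and give no verdict on either level.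

Held against that rule, this pair's difference changes by 0.2 kcal/mol, within the rule's 0.8 kcal/mol; the ranking is the same both times: the cyclopropyl member lies lower at M06-2X/def2-TZVP and at ωB97M-V/def2-TZVP.

How often such an estimate holds was counted on some computed cases of the class; for further cases it may hold less often.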